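What can be said before any energy is in hand? Start from the drawing: `O=c1o[cH:3][cH:4][cH:5][cH:7]1.C[Se][CH:9]=[CH2:8]>>C[Se][C@H:9]1[C@H:3]2OC(=O)[C@H:7]([CH:5]=[CH:4]2)[CH2:8]1`.

In `O=c1[cH:7][cH:5][cH:4][cH:3]o1`, C3 carries the ring oxygen, and C7 stands next to the carbonyl carbon. In `[CH2:8]=[CH:9][Se]C`, C9 carries the methylseleno group, and C8 is the methylene end. The drawing pairs C9 with C3 and C8 with C7. Two bonds form, C7-C8 and C3-C9. C8-C9 drops to a single bond, as do C7-C5 and C4-C3, and C5-C4 rises to a double bond. The ring oxygen and the carbonyl carbon end up as a bridge between C3 and C7.

The step drawn here, read from left to right, is a Diels-Alder reaction of a 2-pyrone with an alkene.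

What does any number for this step rest on? The saddle point and the minima on both sides were optimised at B3LYP-D3(BJ)/def2-SVP, and each further level is a single point on those structures. Two questions stay open. How high is the barrier, and how much of the figure depends on the level that gives it?

The level is B3LYP-D3(BJ)/def2-SVP in the gas phase, the energies are given in electronic energy and a barrier is counted from the separated molecules, unless something else is named.

The geometry's own level gives a barrier of 17.1 kcal/mol at B3LYP-D3(BJ)/def2-SVP in the gas phase, in electronic energy, above the separated molecules. The first single point on those structures brings a barrier of 16.5 kcal/mol at B3LYP-D3(BJ)/6-31G(d)//B3LYP-D3(BJ)/def2-SVP in the gas phase, in electronic energy, above the separated molecules. The second brings a barrier of 21.3 kcal/mol at B3LYP-D3(BJ)/def2-TZVP//B3LYP-D3(BJ)/def2-SVP in the gas phase, in electronic energy, above the separated molecules.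

And what lies between the two ends of the step? The geometry's own level returns a reaction energy of -25.9 kcal/mol at B3LYP-D3(BJ)/def2-SVP in the gas phase, in electronic energy, between the separate, relaxed molecules of the two sides. The first single point brings a reaction energy of -27.1 kcal/mol at B3LYP-D3(BJ)/6-31G(d)//B3LYP-D3(BJ)/def2-SVP in the gas phase, in electronic energy, between the separate, relaxed molecules of the two sides. The second brings a reaction energy of -19.3 kcal/mol at B3LYP-D3(BJ)/def2-TZVP//B3LYP-D3(BJ)/def2-SVP in the gas phase, in electronic energy, between the separate, relaxed molecules of the two sides.

A sceptic still wants the distance between the barriers, so take each single point in turn against the geometry's own level. Going from B3LYP-D3(BJ)/def2-SVP to B3LYP-D3(BJ)/6-31G(d)//B3LYP-D3(BJ)/def2-SVP, in electronic energy in the gas phase, moves the barrier, counted from the separated molecules, by 0.6 kcal/mol: the two values count as about the same. Going from B3LYP-D3(BJ)/def2-SVP to B3LYP-D3(BJ)/def2-TZVP//B3LYP-D3(BJ)/def2-SVP, in electronic energy in the gas phase, raises the barrier, counted from the separated molecules, by 4.2 kcal/mol. Outside that comparison, ωB97M-V/def2-TZVP, which benchmarks usually find more accurate, gives this step a barrier of 21.8 kcal/mol and a reaction energy of -30.2 kcal/mol on the same geometries.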